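The case pairs an alkene, `C[C:8](C)=[CH2:4]`, with a three-nitrogen chain, `[H]/[N:7]=[NH+:1]\[NH-:2]`. In the alkene, C8 carries two methyl groups, while C4 is a plain methylene end. In the nitrogen partner, the middle atom N1 bears the formal positive charge and one hydrogen. N2 at one end bears the formal negative charge and one hydrogen. N7 at the other end is drawn with a double bond to N1 and also carries one hydrogen. The product, `C[C:8]1(C)[NH:2][NH:1][NH:7][CH2:4]1`, is a ring of five atoms in which the three nitrogens remain linked in a row and each keeps its hydrogen.

Comparing the two sides of the equation shows what has to happen. C8-N2 forms at the carbon with the two methyl groups, and C4-N7 forms at the methylene end. C8-C4 drops to a single bond, and N1-N7 drops to a single bond as well. The reacting atoms close a ring of five at the transition state.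

The drawing leaves several matters open. How high is the barrier? Where along the path does the transition state lie? The two ends of the alkene are differently substituted, and the two ends of the nitrogen chain are differently drawn: do the two new bonds change as a pair or one after the other?

Some conventions are needed for what comes next. For the energies, the level is B3LYP-D3(BJ)/def2-SVP in the gas phase and the energies are given in electronic energy, unless something else is named; a barrier is counted from the complex of the two partners. For the electronic descriptors, charges are IAO charges and bond orders are Wiberg bond orders in the IAO basis.

The path is taken from the reactant end. The things to look at there are the two carbon-nitrogen distances and the energy that goes with them. In the calculation, 3% into the stretch of the path in which the bonds change, the electronic energy at B3LYP-D3(BJ)/def2-SVP in the gas phase stands at 7.3 kcal/mol above the complex of the two partners; C8-N2 is 2.62 Å long (bond order 0.06), C4-N7 is 2.66 Å long (0.06).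

The top of the profile comes next. The calculation gives a barrier of 19.5 kcal/mol in electronic energy above the complex of the two partners at B3LYP-D3(BJ)/def2-SVP in the gas phase. A single-point evaluation on the same geometry gives a barrier of 22.7 kcal/mol in electronic energy above the complex of the two partners at ωB97M-V/def2-TZVP//B3LYP-D3(BJ)/def2-SVP in the gas phase. As to its location, the transition state comes at 50% of the stretch of the path in which the bonds change. On the question of position, judged by how far the bond changes have come, the transition state is central.

Beyond the summit the same two contacts are worth a second look, now on the product side of the path, again with their bond orders set side by side. In the calculation, 73% into the stretch of the path in which the bonds change, the electronic energy at B3LYP-D3(BJ)/def2-SVP in the gas phase stands at 10.1 kcal/mol above the complex of the two partners; C8-N2 is 1.87 Å long (bond order 0.71), C4-N7 is 1.88 Å long (0.76).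

What remains is the question of sequence, raised by the unequal substitution of the two alkene carbons. On this the calculation is explicit: along the path C4-N7 and C8-N2 change together.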